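Bonds to make and break in `C[C:1]1=[CH:6][C:8](=O)[C@@:4]1(C)c1cccnc1>>C/[C:1]([CH:6]=[C:8]=O)=[C:4](\C)c1cccnc1`: C8-C4 has to break, and no bond forms between atoms that start apart. As drawn, from left to right, this step is an electrocyclic ring opening of a cyclobutenone to a vinylketene. The reactant, `C[C:1]1=[CH:6][C:8](=O)[C@@:4]1(C)c1cccnc1`, is a four-membered carbocycle with a ketone carbonyl and one carbon-carbon double bond inside the ring. Reading round the ring by label gives C1, C6, C8, C4. C1 carries a methyl group and is double-bonded to C6. C6 carries one hydrogen and is singly bonded to the carbonyl carbon C8. C8 bears the carbonyl oxygen and is singly bonded to C4. C4 is the saturated ring carbon and a stereocentre as drawn: it bears a methyl group and a pyridine ring, attached through the carbon meta to the pyridine nitrogen, and its fourth bond goes to C1. Every bond of the four-membered ring is involved. Breaking C8-C4 opens the ring. C8-C6 rises to a double bond, and C1-C4 rises to a double bond. C6-C1 drops to a single bond. No hydrogen shifts, and the methyl groups and the pyridine ring stay on the atoms that bore them. What is new in `C/[C:1]([CH:6]=[C:8]=O)=[C:4](\C)c1cccnc1`: an open chain with a ketene unit at C8, which is doubly bonded to C6 and to oxygen, and a double bond at C1-C4 that places the methyl group of C1 cis to the methyl group of C4; C4 is no longer a stereocentre. On geometries from B3LYP-D3(BJ)/def2-SVP throughout: electronic energies in the gas phase, with barriers from the minimum at the reactant end of the path. 26.0 kcal/mol at B3LYP/def2-SVP, 25.7 kcal/mol at B3LYP-D3(BJ)/def2-SVP: this step's barrier moves by -0.3 kcal/mol between the two. The class's own record, 91 steps computed alike: a median move of -0.6 kcal/mol, eight of ten from -1.0 kcal/mol to -0.3 kcal/mol: this step lies at the upper edge of that span. For a next step of this class computed alike: add the class's median to the barrier at B3LYP/def2-SVP and allow for 0.4 kcal/mol: so near the sum came to the barrier at B3LYP-D3(BJ)/def2-SVP in eight of ten or more of these steps. For this step the sum is 25.4 kcal/mol and the barrier at B3LYP-D3(BJ)/def2-SVP 25.7 kcal/mol: 0.3 kcal/mol apart, within the allowance.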